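In `C[C:8](/[N:1]=[CH:9]/O)=[C:7](\C)N>>C[C:8]1=[N:1][CH:9](O)[C:7]1(C)N` the bond to be made is C7-C9, and the bonds that change order are C8-C7, C8-N1 and C9-N1. The steps of one class all share one pattern of changing bonds between the same elements; in this step a carbon-carbon bond forms, a carbon-nitrogen single bond becomes a double bond, a carbon-carbon double bond becomes a single bond and a carbon-nitrogen double bond becomes a single bond; the members are steps that start from one molecule, taken from a public data set and computed anew. For the class it counts which bonds change and which of them share an atom, nothing else in the molecule; no member has more than 10 non-hydrogen atoms. The reactant is an open chain in which the reacting atoms run C7, C8, N1, C9. C7 and C8 share a double bond, N1 and C9 share another, and a single bond joins C8 to N1. C7 carries a methyl group and an amino group, C8 carries a methyl group, and C9 carries a hydroxyl group and one hydrogen. N1 has no substituent beyond its two chain neighbours. The two ends of the chain, C7 and C9, are the atoms that join. C7-C9 forms, C8-C7 drops to a single bond, C8-N1 rises to a double bond, and C9-N1 drops to a single bond. At the saddle point the reacting atoms form a ring of four atoms. The product is a four-membered ring whose one double bond lies between C8 and N1. Its C7 now holds the methyl group, the amino group and two ring carbons, and its C9 holds the hydroxyl group and the hydrogen between N1 and C7. Counted from the minimum at the reactant end of the path: electronic energies, gas phase, geometries from B3LYP-D3(BJ)/def2-SVP throughout. This step's barrier is 46.5 kcal/mol at B3LYP-D3(BJ)/def2-SVP and 45.8 kcal/mol at ωB97M-V/def2-TZVP: it moves by -0.7 kcal/mol. For that change the class's median is -0.8 kcal/mol over 289 steps computed alike; eight of ten lie between -3.4 kcal/mol and +0.7 kcal/mol; this step lies inside that span. A median move of -0.8 kcal/mol against an allowance of 2.6 kcal/mol: on a next step of this class computed alike the median settles little; the barrier at B3LYP-D3(BJ)/def2-SVP with the median added came within that allowance of the barrier at ωB97M-V/def2-TZVP in eight of ten or more of these steps. Taken as it is, this step's barrier at B3LYP-D3(BJ)/def2-SVP misses the one at ωB97M-V/def2-TZVP by 0.7 kcal/mol; once the median is added the distance is 0.1 kcal/mol (the sum: 45.7 kcal/mol): within the allowance. This step is one of the 289 steps counted.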